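`Clc1ccc([C:2]2(c3ccc(Cl)cc3)[N:5]=[N:9][CH2:8][S:1]2)cc1`

Two chlorophenyl rings, each with its chlorine para to the point of attachment, sit on one carbon, C2, in the reaction as drawn: `Clc1ccc([C:2]2(c3ccc(Cl)cc3)[N:5]=[N:9][CH2:8][S:1]2)cc1>>Clc1ccc([C-:2](c2ccc(Cl)cc2)[S+:1]=[CH2:8])cc1.[N:5]#[N:9]`. As drawn, from left to right, this step is a loss of dinitrogen from a 2,5-dihydro-1,3,4-thiadiazole to a reactive thiocarbonyl ylide, which goes on to a thiirane in the Barton-Kellogg olefination.

The reactant is a five-membered ring made up of C2, N5, N9, C8 and S1. C2 carries no hydrogen: its four bonds go to the two chlorophenyl rings, to N5 and to S1. C8 is the methylene carbon of the ring, with two hydrogens, and it stands between N9 and S1. N5 and N9 share the one double bond of the ring. S1 is bonded to C2 and C8 and carries no formal charge as drawn.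

Two bonds break: C8-N9 and N5-C2. N5 and N9 are then bonded to each other alone, as dinitrogen, `N#N`, and the bond between them is drawn triple in place of double. The other product is `[CH2:8]=[S+:1][C-:2](c1ccc(Cl)cc1)c1ccc(Cl)cc1`, an open chain of C2, S1 and C8. C8-S1 rises to a double bond, and C8 becomes a methylene end. The reactant has no formal charges, whereas this product has a plus charge on S1 and a minus charge on C2, and it is neutral overall.

Every barrier here is an electronic energy at B3LYP-D3(BJ)/def2-SVP; as its zero a barrier has the reactant at its lowest located minimum; the structures are the gas-phase ones throughout, and a solvent model is laid on them in single-point calculations. In a conductor-like polarizable continuum model of acetonitrile this step's barrier is 20.8 kcal/mol; in the SMD (solvation model based on density) continuum model of acetonitrile it is 21.8 kcal/mol; the shift with the change of model is +1.0 kcal/mol. In the class as counted, 33 steps, eight of ten shifts lie from +0.4 kcal/mol to +1.2 kcal/mol, around a median of +0.9 kcal/mol; this step is one of the counted; it lies within that span. With a further step of the class in view, the class's rule gives that step's barrier in the SMD model of acetonitrile as the one in the conductor-like model of acetonitrile plus 0.9 kcal/mol, in most cases within 0.5 kcal/mol, the span's greatest distance from the median; that margin is on the change of model alone; at 0.5 kcal/mol the margin is over half of the median's 0.9 kcal/mol: the rule says which way the barrier shifts rather than how far. Carried out on this step, the rule gives 20.8 kcal/mol plus 0.9 kcal/mol, that is 21.7 kcal/mol; the barrier computed in the SMD model of acetonitrile is 21.8 kcal/mol; the two lie 0.1 kcal/mol apart, inside the margin; without the 0.9 kcal/mol of the rule the gap is 1.0 kcal/mol.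

How often such an estimate holds was counted on some computed cases of the class; for further cases it may hold less often.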